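`c1c(c([CH2:9][C@H:4]2[C:5]([CH3:2])([CH2:11][CH2:6][CH2:10][C@:3]2([OH:8])[CH3:1])[CH3:7])c(O)c2c(=O)cc(oc21)-c1ccc(O)c(c1)O)O`

A pair of methyl groups, C2 and C7, sits on C5, a methyl C1 and a hydroxyl O8 sit on C3, and between them C4 carries the methylene C9, which ties this saturated ring to the phenol-rich flavone.

`c1c(c([CH2:9][C@H:4]2[C:5]([CH3:2])([CH2:11][CH2:6][CH2:10][C@:3]2([OH:8])[CH3:1])[CH3:7])c(O)c2c(=O)cc(oc21)-c1ccc(O)c(c1)O)O`

The atoms that move are the ring C5-C11-C6-C10-C3-C4, and the ring carbons C11, C6 and C10 bear only hydrogens. Keep C9 in view as you read, for it links the ring to the flavone and travels with C4 through the whole step. The motion is a cyclohexane ring passing out of its chair. The ring starts as a chair and finishes as a twist-boat. The other chair lies beyond this step and was not calculated. The chair is the one in which C7 on C5 is equatorial, C2 on C5 is axial, C1 on C3 is equatorial, O8 on C3 is axial and C9 on C4 is equatorial. Whether this chair is the lower of the two was not computed. OrbMol v2 (a neural network potential) produced the coordinates and energies. A forecast came first, made from the drawing and the motion alone.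

The forecaster started from a plain cyclohexane ring and asked how the groups on this one shifted its barrier and its twist-boat energy. The starting chair looked tense to the forecaster, with the axial methyl C2 and the axial hydroxyl O8 pressing on each other across C4 and the arylmethyl C9 wedged between its neighbours, and leaving the chair promised to ease that contact and trim both values a little. Against this, the forecaster reasoned that the crowded C3-C4-C5 segment had to pass near costly eclipsing, which pushed the ring to flatten mainly along the bare C10-C6-C11 side and kept the barrier normal or a little above it. The twist-boat, the forecaster judged, could put the groups on C3, C4 and C5 in pseudo-equatorial or isoclinal positions and gain some relief, despite new flagpole-like contacts. A weak contact between O8 and the aromatic ring or its neighbouring phenol hydroxyl might also be lost as C9 swung, giving back part of that gain. The forecaster settled on a barrier near the parent value and a twist-boat a little below the parent's relative energy.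

Here is what the calculation returned for the same step, taken in turn with the forecast. Barriers start from the first minimum, in gas-phase electronic energy, if nothing else is said. The path out of the chair climbs over an 8.7 kcal/mol barrier in electronic energy. The barrier belongs to a single starting conformer. For the barrier in electronic energy the forecast stood at 10.5 kcal/mol, 1.8 kcal/mol too high. The potential imitates ωB97M-V with def2-TZVPD. The second minimum sits 4.1 kcal/mol above the first in electronic energy. The guess for the end minus the start in electronic energy, 4.5 kcal/mol, came out 0.4 kcal/mol too high. The twist-boat is held behind a barrier of 4.6 kcal/mol in electronic energy for the way back. At the saddle point the ring's puckering amplitude comes to 0.57 Å; it is 0.54 Å in the chair and 0.75 Å in the twist-boat. Thermal motion, once counted, gives 9.3 kcal/mol as the free energy of activation at 298 K (Grimme's treatment of low modes), and in free energy at 298 K the end lies at 4.4 kcal/mol against the start.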